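In `CC(C)(c1ccccc1F)[C:9]#[CH:3].C[S:1][OH:7]>>CC(C)(c1ccccc1F)/[CH:9]=[CH:3]/[S@@:1](C)=[O:7]` the bonds to make are C9-H7 and C3-S1, and the bond to break is O7-H7. The step drawn here, read from left to right, is a syn addition of a sulfenic acid to an alkyne over five centres, giving the vinyl sulfoxide. The alkyne is a terminal one: C3 is the end carbon and carries a hydrogen of its own, and C9 is the inner carbon. C9 is attached to a carbon with no hydrogen on it, which holds two methyl groups and a phenyl ring. That ring has a fluorine on the ortho position, next to the point of attachment. In the partner, S1 bears a methyl group and O7, and O7 bears H7. H7 passes from O7 onto C9, and S1 attaches to C3, the terminal carbon of the alkyne. C9-C3 is a triple bond in the alkyne and a double bond in the product. In the product H7 and S1 stand cis across C9-C3, and the carbon with the two methyl groups stands trans to S1. S1 now bears the methyl group, C3 and O7, the sulfur-oxygen link is drawn double, and the sulfur is drawn with one defined configuration. Gas phase, electronic energies, barriers from the separated molecules; the geometries come from B3LYP-D3(BJ)/def2-SVP. Between B3LYP-D3(BJ)/def2-SVP and ωB97M-V/def2-TZVP this step's barrier moves by +6.5 kcal/mol: from 8.5 kcal/mol to 15.0 kcal/mol. In its class the 338 steps computed alike have a median move of +6.1 kcal/mol; eight of ten moves range from +5.4 kcal/mol to +6.8 kcal/mol: this step lies inside that span. The class's median added to the barrier at B3LYP-D3(BJ)/def2-SVP estimates the barrier at ωB97M-V/def2-TZVP for a next step computed alike, 0.7 kcal/mol being the allowance: eight of ten or more of the steps counted came within the allowance. This step's own barriers, 8.5 kcal/mol at B3LYP-D3(BJ)/def2-SVP and 15.0 kcal/mol at ωB97M-V/def2-TZVP, differ by 6.5 kcal/mol; once the median is added the distance is 0.4 kcal/mol (the sum: 14.6 kcal/mol): within the allowance. This step belongs to the 338 steps counted.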